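On seeing `C[C@@H:6]([OH:7])[C@H]1CO1` set beside `C[C:6](=[O:7])[C@H]1CO1` and `[H][H]`, the forecaster thought of a four-centre loss of molecular hydrogen from a secondary alcohol. The drawn structures fix the bookkeeping. C6 carries a methyl group, an oxirane ring of three atoms, the hydrogen H6 and the hydroxyl oxygen O7, which in turn carries H7. C6-H6 breaks, O7-H7 breaks, and H6-H7 forms, while C6-O7 rises to a double bond.

The forecaster reasoned that the small ring of reacting atoms would force the two departing hydrogens to meet at an unfavourable angle. It reasoned further that the carbon-hydrogen bond would have to be given up before the new bond between the hydrogens could repay much of the cost. The oxirane was thought to be a spectator whose influence on C6 would be offset by that of the methyl group, so the forecaster expected a barrier like that of a simple secondary alcohol. On geometry, the forecaster expected C6-H6 to be stretched at the saddle point, and it expected H6-H7 to remain longer there than in free hydrogen. The forecaster argued that the hydrogens would come together only once the bonds to their parent atoms had been given up. With both old bonds thought to be spent and the new one partly made, the forecaster judged that the transition state would be late.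

The geometry comes before the energy. In the optimised saddle point the reacting atoms form a ring of four atoms, with a single imaginary frequency of 2173i cm-1. The carbon-hydrogen bond starts with C6-H6 measuring 1.11 Å at the reactant end of the path, and the saddle point has C6-H6 measuring 1.51 Å at the transition state. For this distance, the forecast of 1.50 Å for C6-H6 came out 0.01 Å too short, which counts as a hit. Between the two hydrogens the calculation finds H6-H7 measuring 1.02 Å, against H6-H7 measuring 0.76 Å at the product end of the path. The blind forecast of 0.98 Å for H6-H7 at the transition state came out 0.04 Å too short, which counts as a hit. The third reacting bond has O7-H7 measuring 0.97 Å at the reactant end of the path and O7-H7 measuring 1.38 Å at the transition state.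

The height of the saddle point needs a convention: the level is M06-2X/def2-TZVP//B3LYP-D3(BJ)/def2-SVP in the gas phase and the energies are given in electronic energy, unless something else is named; a barrier is counted from the minimum at the reactant end of the path. The climb comes out as a 93.9 kcal/mol barrier in electronic energy above the minimum at the reactant end of the path at M06-2X/def2-TZVP//B3LYP-D3(BJ)/def2-SVP in the gas phase. As to the energy, the blind forecast of 85.0 kcal/mol for the barrier in electronic energy above the minimum at the reactant end of the path at M06-2X/def2-TZVP//B3LYP-D3(BJ)/def2-SVP in the gas phase came out 8.9 kcal/mol too low.

What remains is the place of the saddle point along the reaction, which is read from bond orders; charges are IAO charges and bond orders are Wiberg bond orders in the IAO basis, at B3LYP-D3(BJ)/def2-SVP. H6-H7 stands at 28% of its change in bond order at the transition state, C6-H6 stands at 62% of its change in bond order, and O7-H7 stands at 78% of its change in bond order. Over these bonds, the three forming and breaking bonds have made 56% of their change in bond order on average. Regarding position, the blind forecast that the transition state would be late does not hold: the saddle point is central.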